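`N#CC[N:1]=[N+:6]=[N-:4].c1cc([C:5]#[CH:9])ccn1>>N#CC[n:1]1[n:6][n:4][cH:9][c:5]1-c1ccncc1`

`N#CC[N:1]=[N+:6]=[N-:4].COC(=O)C[C:5]#[CH:9]>>COC(=O)C[c:5]1[n:1](CC#N)[n:6][n:4][cH:9]1`

Each of the two reactions drawn here, read from left to right, is a 1,3-dipolar cycloaddition of an azide to an alkyne.

The 4-pyridyl member and the (methoxycarbonyl)methyl member share their azide, cyanomethyl azide: a chain of three nitrogens in the order N1, N6, N4, with a formal plus charge on the central N6 and a formal minus charge on the end atom N4. N1 holds a methylene that carries the cyano group. The partner in each member is a terminal alkyne, with C5 as the inner alkyne carbon and C9 as the end carbon, which holds the hydrogen. The same two bonds form in both: N1-C5 and N4-C9. No bond breaks as drawn: N6 stays bonded to N4, and C5 stays bonded to C9. The one group that changes sits directly on C5, an atom that gains a bond. In the 4-pyridyl member it is a pyridine ring, joined through the carbon opposite the ring nitrogen. In the (methoxycarbonyl)methyl member it is a methylene carrying a methyl ester. Each product has a five-membered triazole ring made of N1, N6, N4, C9 and C5, with the cyanomethyl group on N1, the varied group on C5 and hydrogen on C9.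

All barriers here are electronic energies in the gas phase; each structure is the one optimised at B3LYP-D3(BJ)/def2-SVP, whatever the level of its energy; either member's barrier starts from the separated molecules; at 1.0 kcal/mol or less a gap counts as too close to call.

For the 4-pyridyl member the barrier at B3LYP-D3(BJ)/def2-SVP is 11.5 kcal/mol, for the (methoxycarbonyl)methyl member it is 8.7 kcal/mol; the gap is 2.8 kcal/mol, and the lower barrier is the (methoxycarbonyl)methyl member's.

At B3LYP-D3(BJ)/def2-TZVP the barrier is 15.2 kcal/mol for the 4-pyridyl member and 13.4 kcal/mol for the (methoxycarbonyl)methyl member: the (methoxycarbonyl)methyl member has the lower barrier, by 1.8 kcal/mol.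

From B3LYP-D3(BJ)/def2-SVP to B3LYP-D3(BJ)/def2-TZVP the 4-pyridyl member's barrier moves by +3.7 kcal/mol and the (methoxycarbonyl)methyl member's by +4.7 kcal/mol: the gap (the (methoxycarbonyl)methyl member's barrier less the 4-pyridyl member's) goes from -2.8 kcal/mol to -1.8 kcal/mol and so moves by 1.0 kcal/mol.

Over 510 counted pairs, made of 385 reactions of this class, barriers move by 3.9 kcal/mol in the median, gaps by 0.3 kcal/mol, each taken without its sign; in eight of ten pairs the gap moves by 0.7 kcal/mol at most; where the gap is called at B3LYP-D3(BJ)/def2-SVP, in 267 pairs, the order holds at B3LYP-D3(BJ)/def2-TZVP in 217, turns in 1 and is too close to call in 49; this pair is among those counted.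

When a further pair of the class is taken up, the gap at B3LYP-D3(BJ)/def2-SVP carries over to B3LYP-D3(BJ)/def2-TZVP as it is, within 0.7 kcal/mol in eight cases of ten; a barrier by itself moves by 3.9 kcal/mol in the median, at least twice as far as a gap (0.3 kcal/mol); what is counted is what the change of level does to a pair's gap, not the error of either level.

The gap of this pair moves by 1.0 kcal/mol, which lies beyond the 0.7 kcal/mol that covers eight cases of ten; the order of the two holds, with the (methoxycarbonyl)methyl member the lower at B3LYP-D3(BJ)/def2-SVP as at B3LYP-D3(BJ)/def2-TZVP.

How often such an estimate holds was counted on some computed cases of the class; for further cases it may hold less often.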